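Let us start with what sits on the atoms that react in `C[Si](C)(C)[c:9]1c(=O)o[cH:2][cH:3][cH:5]1.FC(F)[C:4]#[CH:6]>>C[Si](C)(C)[C@@:9]12C(=O)O[C@@H:2]([CH:3]=[CH:5]1)[CH:6]=[C:4]2C(F)F`. C9 carries the trimethylsilyl group and stands next to the ring carbonyl. C2 carries a hydrogen and is bonded to the ring oxygen. Between them lie the ring carbons C3 and C5. On the alkyne, C4 carries the difluoromethyl group and C6 a hydrogen. We can read off the drawing that C9-C4 and C2-C6 form, so two new bonds tie the alkyne across the ring. The drawn product also shows that C5-C3 rises to a double bond, that C4-C6 drops from a triple to a double bond, and that C2-C3 and C9-C5 drop to single bonds. As drawn, from left to right, this step is a Diels-Alder reaction of a 2-pyrone with an alkyne.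

Now the reasoning that came from the structures alone. The forecaster mistakenly reasoned that the ring oxygen would make C2 the electron-rich end, whereas that oxygen in fact enriches C3 and the far end, C9. It thought the carbonyl would withdraw from the C9 end, which is probably mistaken too, since by conjugation the carbonyl draws on C5 and C2. It also reasoned that the difluoromethyl group would leave C6 the more electrophilic site. From that pairing one would expect C2-C6 to change before C9-C4, and the trimethylsilyl group on C9 should hold C9-C4 back further. The forecaster pictured both bonds forming in one event with no intermediate, so it expected a path in one stage. It reasoned that an alkyne would be a poorer partner than an alkene and that the pyrone would give up its ring stabilisation. It thought the difluoromethyl group would temper the barrier. The forecaster argued that a strongly exothermic step should have an early transition state.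

Before we put energies on the board, one convention: unless something else is named, an energy here is an electronic energy at B3LYP-D3(BJ)/def2-SVP in the gas phase, and a barrier is counted from the complex of the two partners. By bond order is meant the Wiberg bond order in the IAO basis.

We follow the path from the reactant end, with our eyes on the pairs C9, C4 and C2, C6. At 26% of the stretch of the path in which the bonds change the electronic energy at B3LYP-D3(BJ)/def2-SVP in the gas phase is 21.7 kcal/mol above the complex of the two partners, with C9-C4 at 2.53 Å (bond order 0.14), C2-C6 at 2.26 Å (0.22).

Where does the transition state lie? The transition state lies at 38% of the stretch of the path in which the bonds change. The blind forecast that the transition state would be early holds: the two forming bonds have made 33% of their change in bond order at the transition state, on average: by that measure (under 40% early, over 60% late) it is early; where it lies on the way, in per cent of the stretch, is another measure.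

How high does the path stand at that point? The calculation reaches a barrier in electronic energy above the complex of the two partners at ωB97M-V/def2-TZVP//B3LYP-D3(BJ)/def2-SVP in the gas phase that comes to 26.7 kcal/mol. Beside it we write a barrier in electronic energy above the complex of the two partners at B3LYP-D3(BJ)/def2-SVP in the gas phase that comes to 23.9 kcal/mol. The blind forecast of 24.0 kcal/mol for the barrier in electronic energy above the complex of the two partners at B3LYP-D3(BJ)/def2-SVP in the gas phase was 0.1 kcal/mol too high, which counts as a hit.

Do C2-C6 and C9-C4 change one after the other? The blind forecast that C2-C6 would change before C9-C4 along the path has the numbers leaning in its favour: they put C2-C6 ahead, though not by enough on every measure for a firm call.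

As for the profile as a whole, the forecast that the path would run in one stage holds: the path runs in one stage.

We return to C9-C4 and C2-C6 at the close of the stretch. At 100% of the stretch of the path in which the bonds change the electronic energy at B3LYP-D3(BJ)/def2-SVP in the gas phase is 18.0 kcal/mol below the complex of the two partners, with C9-C4 at 1.70 Å (bond order 0.88), C2-C6 at 1.54 Å (0.97).

The point at 100% of that stretch is not the path's end: its energy stands 13.2 kcal/mol above the minimum at the product end of the path. Overall the step has a reaction energy in electronic energy between the minima at the two ends of the path at B3LYP-D3(BJ)/def2-SVP in the gas phase that comes to -31.2 kcal/mol.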